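The forecaster thought of a four-centre exchange on seeing `C=C[N:5]([C:7](=C)N)[CH2:1][N:8](N)N>>C=C[N:5]=[CH2:1].C=[C:7](N)[N:8](N)N`. Read the drawing with me before we go on. N5 carries a vinyl group and is joined to C1 and to C7. C1 is a methylene carbon that links N5 to N8, and N8 bears two amino groups. C7 holds an amino group and a methylene end. So what has to change? C7-N5 breaks, N8-C1 breaks, N8-C7 forms, and C1-N5 rises to a double bond. The atoms N5, C1, N8 and C7 make up a ring of four atoms at the transition state.

What would you make of that ring? The forecaster reasoned that a ring of four would be a poor arrangement for concerted overlap. It reasoned that a step like this would be costly. What might soften the cost? The forecaster thought that the two amino groups would help N8 let go of C1. It expected the lone pair on N5 to push into C1 as N8 left. It expected C7-N5 to stretch readily, given lone-pair repulsion and little conjugative gain. The forecaster concluded that N8-C1 would be less stretched than C7-N5 at the transition state. It guessed a length for each of these two bonds, and it guessed a barrier by weighing the ring against the leaving ability of N8 and the push from N5. It concluded that the transition state would sit near the middle of the path.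

Now for the calculation. One convention comes with its numbers: what follows is electronic energy at ωB97M-V/def2-TZVP on geometries from B3LYP-D3(BJ)/def2-SVP in the gas phase wherever nothing else is named, with each barrier counted from the minimum at the reactant end of the path. So how high is the climb? On the geometries optimised at B3LYP-D3(BJ)/def2-SVP, the saddle point's and those of the minima on both sides, the barrier in electronic energy above the minimum at the reactant end of the path in the gas phase comes to 59.8 kcal/mol at B3LYP-D3(BJ)/def2-SVP, 63.7 kcal/mol at M06-2X/def2-TZVP and 61.7 kcal/mol at ωB97M-V/def2-TZVP. The blind forecast of 38.0 kcal/mol for the barrier in electronic energy above the minimum at the reactant end of the path at ωB97M-V/def2-TZVP//B3LYP-D3(BJ)/def2-SVP in the gas phase lies 23.7 kcal/mol under the calculated value. The calculation also gives a reaction energy in electronic energy between the minima at the two ends of the path at ωB97M-V/def2-TZVP//B3LYP-D3(BJ)/def2-SVP in the gas phase that comes to 13.4 kcal/mol.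

Next, the bonds themselves. What happens to the bond between C7 and N5? You find C7-N5 measuring 1.43 Å at the reactant end of the path and then C7-N5 measuring 1.97 Å at the transition state. The forecast of 2.05 Å for C7-N5 is 0.08 Å longer than the calculated value and counts as a hit. Turn to the other breaking bond. Here you find N8-C1 measuring 1.45 Å at the reactant end of the path and then N8-C1 measuring 1.50 Å at the transition state. The forecast of 1.95 Å for N8-C1 is 0.45 Å longer than the calculated value. For the new bond you have N8-C7 measuring 1.80 Å and then N8-C7 measuring 1.42 Å at the product end of the path. Across the ring, N8-C7 at the transition state, 1.80 Å, is shorter than C7-N5, 1.97 Å.

Where does the charge go? The charges are IAO charges and the bond orders are of Wiberg's kind, in the IAO basis, at B3LYP-D3(BJ)/def2-SVP. The path takes you from N5 with a charge of -0.20 e at the reactant end of the path to N5 with a charge of -0.37 e at the transition state. At the other nitrogen you go from N8 with a charge of -0.08 e at the reactant end of the path to N8 with a charge of 0.13 e at the transition state.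

And how far has each bond come? For the two breaking bonds you have a bond order of 0.42 for C7-N5 and a bond order of 0.90 for N8-C1. The new bond shows a bond order of 0.57 for N8-C7, and the link between C1 and N5 shows a bond order of 1.07 for C1-N5. Put as progress, N8-C7 stands at 54% of its change in bond order. Likewise, C7-N5 stands at 58% of its change in bond order, and N8-C1 stands at 11% of its change in bond order. On average the three forming and breaking bonds stand at 41% of their change in bond order. The blind forecast that the transition state would be central holds: this is a central transition state.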